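`C[C:3]([O:8][C@@H:2](c1ccccc1F)[CH:7]=[CH2:9])=[NH:6]`

A: N6-C9 forms. O8-C2 breaks. The step as drawn is `C[C:3]([O:8][C@@H:2](c1ccccc1F)[CH:7]=[CH2:9])=[NH:6]>>C[C:3](=[O:8])[NH:6][CH2:9]/[CH:7]=[CH:2]\c1ccccc1F`. The step drawn here, read from left to right, is a [3,3]-sigmatropic rearrangement of an allylic imidate to an amide (the Overman type).

B: What is bonded to what at the start?

A: C3 carries a methyl group, a single bond to O8 and a double bond to N6. O8 links C3 to C2, and C2 holds the fluorinated benzene ring and C7, which is double-bonded to the terminal carbon C9.

B: And in the drawn product?

A: C3-O8 rises to a double bond and N6-C3 drops to a single bond. On the other side, C2-C7 rises to a double bond and C7-C9 drops to a single bond. N6 is now bonded to C9, and the fluorinated ring stays on C2.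

B: Which atoms make up the reacting ring?

A: N6, C3, O8, C2, C7 and C9. At the transition state the calculation has these reacting atoms in a ring of six atoms, in a chair.

B: Then the path. On what footing do we read it?

A: Unless the sentence names something else, read every energy as electronic energy at B3LYP-D3(BJ)/def2-SVP in the gas phase and every barrier as measured from the minimum at the reactant end of the path. Also, charges are IAO charges and bond orders are Wiberg bond orders in the IAO basis.

B: Take the two drawn bonds, N6-C9 and O8-C2. Where do they stand on the climb?

A: At 24% of the stretch of the path in which the bonds change, the electronic energy at B3LYP-D3(BJ)/def2-SVP in the gas phase is 34.1 kcal/mol above the minimum at the reactant end of the path, with N6-C9 at 2.40 Å (bond order 0.13), O8-C2 at 1.78 Å (0.60).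

B: Where does the transition state lie?

A: The transition state comes at 38% of the stretch of the path in which the bonds change. The climb to it comes out as a barrier of 36.5 kcal/mol in electronic energy above the minimum at the reactant end of the path at B3LYP-D3(BJ)/def2-SVP in the gas phase. Beside that stands a barrier of 43.1 kcal/mol in electronic energy above the minimum at the reactant end of the path at ωB97M-V/def2-TZVP//B3LYP-D3(BJ)/def2-SVP in the gas phase.

B: How far have the bond changes come at that saddle point?

A: Judged by how far the bond changes have come at the transition state, 40% on average (under 40% early, over 60% late), the transition state is central; the per cent of the stretch says where it lies on the way, which is another measure.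

B: Which of N6-C9 and O8-C2 has come further there?

A: At the transition state, N6-C9 is less advanced than O8-C2.

B: Do the two change together or one after the other?

A: Along the path O8-C2 changes before N6-C9. Along the path the bonds change in one stage.

B: What do N6-C9 and O8-C2 look like past the saddle point?

A: At 76% of the stretch of the path in which the bonds change, the electronic energy at B3LYP-D3(BJ)/def2-SVP in the gas phase is 21.2 kcal/mol above the minimum at the reactant end of the path, with N6-C9 at 1.84 Å (bond order 0.74), O8-C2 at 2.28 Å (0.08). The path goes on beyond the point at 76% of that stretch: the energy there is still 43.3 kcal/mol above the minimum at the product end of the path. The step carries a reaction energy of -22.1 kcal/mol in electronic energy between the minima at the two ends of the path at B3LYP-D3(BJ)/def2-SVP in the gas phase.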